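The question is how high the barrier of the following step lies and how long its new bonds are at the saddle point: `[C@H]12N(C([C@@H]1[C@H]([CH:5]=[CH2:7])O)=O)C(C(O)=O)=C([C@@H]2C)SCc1ccccn1.[C:2](C1CCCCC1)#[N+:3][O-:4]>>c1cccc(n1)CSC1=C(N2C([C@H]([C@H]([C@@H:5]3[O:4][N:3]=[C:2]([CH2:7]3)C3CCCCC3)O)[C@H]2[C@H]1C)=O)C(O)=O`.

In the drawn substrate, C7 is the terminal methylene end of a vinyl group, and C5 is joined to the carbon that bears the hydroxyl group. That carbinol carbon is attached to the four-membered lactam ring, and the fused core also carries the carboxylic acid and the sulfur side chain with its pyridine ring. In the cyclohexyl nitrile oxide, C2 carries the cyclohexyl ring and is triple-bonded to N3, which bears O4 with its negative charge. In the product, C7 is bonded to C2 and C5 is bonded to O4. The new bonds are C7-C2 and C5-O4, C7-C5 becomes a single bond, and C2-N3 is drawn as a double bond. The product holds a five-membered ring with oxygen and nitrogen as neighbours.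

As drawn, the step is a cycloaddition of a nitrile oxide to a terminal alkene.

The forecaster saw the drawings, the changing bonds, the method and what was asked, and no number. The forecaster judged the alkene unactivated, with only a mild inductive pull from the hydroxyl group and the lactam ring. It judged that the cyclohexyl group would add some resistance and that its effect should be small. The forecaster expected the main cost to be bending the linear dipole and distorting the alkene. The forecaster reasoned that attraction between the two partners in the gas phase would be partly lost at the saddle point. That loss should add a little to the barrier. The forecaster reasoned that the open terminal carbon C7 would come close to C2. It expected C5-O4 to be the longer contact because C5 would be the more encumbered end, and because the oxygen end should bond at a longer distance.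

Behind both geometries and energies stands the neural network potential OrbMol v2. The potential imitates ωB97M-V with def2-TZVPD. A small network trained on like steps at the potential's target DFT level corrected geometries and energies alike. Values are gas-phase electronic energy, counted from the complex of the two partners.

In the calculation this step has a 16.4 kcal/mol barrier; the blind guess of 16.0 kcal/mol for the barrier was 0.4 kcal/mol too low. The step also carries a reaction energy that comes to -44.5 kcal/mol from the first minimum to the last. A single conformer and arrangement of the partners was followed, and a lower one may exist.

GFN2-xTB yielded the Wiberg bond orders and the charges. The transition state has a C7-C5 bond order of 1.70 at the saddle point, a C2-N3 bond order of 2.11 and an N3-O4 bond order of 1.35. The new bonds there show a C7-C2 bond order of 0.27 and a C5-O4 bond order of 0.19. Between the reactants, the substrate has given up electron density at the transition state, and the cyclohexyl nitrile oxide has taken up electron density at the transition state.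

The product has C7-C2 measuring 1.51 Å at the product end of the path and a C5-O4 distance of 1.45 Å at the product end. The carbon-carbon contact in the transition state shows C7-C2 of length 2.16 Å in the transition structure; the guess of 2.22 Å for C7-C2 proved 0.06 Å too long. On the oxygen side, the computed saddle point shows C5-O4 measuring 2.29 Å at the saddle point, and the forecast of 2.40 Å for C5-O4 lay 0.11 Å too long.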